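`CC(C)(OC(F)(F)F)[C:6]#[CH:5].Cl[B:7](Cl)[Cl:9]>>CC(C)(OC(F)(F)F)/[C:6](=[CH:5]/[Cl:9])[B:7](Cl)Cl`

`CC(C)(c1ccccc1F)[C:6]#[CH:5].Cl[B:7](Cl)[Cl:9]>>CC(C)(c1ccccc1F)/[C:6](=[CH:5]/[Cl:9])[B:7](Cl)Cl`

As drawn, from left to right, either reaction is a haloboration of an alkyne, boron and the halogen adding to one side over four centres.

Both reactions share the same boron partner, boron trichloride, and the same reacting end of the alkyne. In each alkyne, C5 is the terminal carbon and carries a hydrogen atom, while C6 is bonded to a carbon bearing two methyl groups. In both reactions, the new bonds are C6-B7 and C5-Cl9, and B7-Cl9 breaks. The C6-C5 triple bond becomes a double bond in the same step.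

The one change lies on the carbon bearing the two methyl groups. In the trifluoromethoxy member, that carbon holds an oxygen atom, which in turn carries a trifluoromethyl group. In the 2-fluorophenyl member, it holds a benzene ring directly, with a fluorine atom on the ring carbon adjacent to the point of attachment. This carbon takes no part in the bond changes, and one atom separates the changed group from C6. The group is therefore neither on a reacting atom nor next to one.

Each product is an alkene. C6 bears the dichloroboryl group and the carbon with the changed group, and C5 bears the hydrogen atom and Cl9. As drawn, B7 and Cl9 stand cis across the double bond.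

A gap is called only where it is larger than 1.0 kcal/mol; the numbers compared are electronic energies in the gas phase; either member's barrier starts from the separated molecules; each structure is the one optimised at B3LYP-D3(BJ)/def2-SVP, whatever the level of its energy.

At B3LYP/def2-SVP one finds a barrier of 22.7 kcal/mol for the trifluoromethoxy member and of 24.3 kcal/mol for the 2-fluorophenyl member: the two lie 1.6 kcal/mol apart, and the trifluoromethoxy member has the lower barrier.

The trifluoromethoxy member's barrier stands at 12.6 kcal/mol and the 2-fluorophenyl member's at 13.1 kcal/mol at B3LYP-D3(BJ)/def2-SVP; at 0.5 kcal/mol apart the two are too close to call.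

The trifluoromethoxy member's barrier moves by -10.1 kcal/mol from B3LYP/def2-SVP to B3LYP-D3(BJ)/def2-SVP, the 2-fluorophenyl member's by -11.2 kcal/mol; taken as the 2-fluorophenyl member's barrier less the trifluoromethoxy member's, the gap is +1.6 kcal/mol at B3LYP/def2-SVP and +0.5 kcal/mol at B3LYP-D3(BJ)/def2-SVP, a move of 1.1 kcal/mol.

Over 35 counted pairs, made of 39 reactions of this class, barriers move by 7.3 kcal/mol in the median, gaps by 0.7 kcal/mol, each taken without its sign; in eight of ten pairs the gap moves by 1.3 kcal/mol at most; where the gap is called at B3LYP/def2-SVP, in 27 pairs, the order holds at B3LYP-D3(BJ)/def2-SVP in 26, turns in none and is too close to call in 1; this pair is among those counted.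

With a further pair of the class in view, the gap at B3LYP-D3(BJ)/def2-SVP is usually found within 1.3 kcal/mol of the gap at B3LYP/def2-SVP; a barrier by itself moves by 7.3 kcal/mol in the median, at least twice as far as a gap (0.7 kcal/mol); these numbers leave aside how near either level comes to the truth.

For this pair the gap's move is 1.1 kcal/mol: within the 1.3 kcal/mol of eight in ten; the trifluoromethoxy member has the lower barrier at B3LYP/def2-SVP; at B3LYP-D3(BJ)/def2-SVP the two are too close to call.

How often such an estimate holds was counted on some computed cases of the class; for further cases it may hold less often.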